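`C1CCC(C2([S@@H+:6][SiH2-:4])CC2)C1`

The bonds to make and break are Si4-H6, which forms, and S6-H6, which breaks, in this drawing: `C1CCC(C2([S@@H+:6][SiH2-:4])CC2)C1>>C1CCC(C2([S:6][SiH3:4])CC2)C1`. The step drawn here, read from left to right, is a shift of a hydrogen from sulfur to silicon in the Lewis adduct of a silylene with a single thiol molecule, the second half of the insertion into the S-H bond, computed in the gas phase.

On the left, S6 carries three bonds, to H6, to Si4 and to a carbon of a three-membered ring, and it bears a formal plus charge. Si4 bears a formal minus charge and holds two unnamed hydrogens. These two charges sit on neighbouring atoms, and the molecule as a whole is neutral. The ring carbon on S6 also carries a cyclopentyl group, and the other two atoms of the three-membered ring are methylene carbons. H6 passes from S6 to Si4. On the right, S6 has two bonds, to Si4 and to the ring carbon, and no formal charge. Si4 holds three hydrogens, the former H6 among them, and also has no formal charge.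

All barriers rest on electronic energies from B3LYP-D3(BJ)/def2-SVP; a barrier is counted from the reactant at its lowest located minimum; nothing was optimised in a solvent model: the gas-phase geometries are kept, and the energy in such a model is computed on them as they are. From the gas phase to a conductor-like polarizable continuum model of toluene this step's barrier goes from 16.9 kcal/mol to 18.7 kcal/mol, and the shift is +1.8 kcal/mol. In the class as counted, 141 steps, this change of medium moves the barrier by +2.0 kcal/mol in the median; +1.5 kcal/mol to +2.4 kcal/mol covers eight of ten steps; this step belongs to those counted and lies within that span. For a further step that belongs to this class, add 2.0 kcal/mol to its barrier in the gas phase to estimate the one in the conductor-like model of toluene; the margin on that is 0.5 kcal/mol, the farthest that the span runs from its median; the margin speaks of the shift alone and leaves open whether the continuum model is right. On the present step 16.9 kcal/mol plus 2.0 kcal/mol comes out at 18.9 kcal/mol, and the calculation in the conductor-like model of toluene has 18.7 kcal/mol; the gap, 0.2 kcal/mol, lies inside the margin; without the 2.0 kcal/mol of the rule the gap is 1.8 kcal/mol.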